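`CC(O[CH:9]=[O:2])C(N)=O.[H][H]`

Read from the drawn structures, the reacting carbon C9 is a formyl carbon: it bears one hydrogen, a double bond to O2 and a single bond to the ester oxygen, and it has no carbon neighbour. O2 is bonded to C9 alone. Beyond the ester oxygen stands a carbon that carries a methyl group, a hydrogen and a primary amide group. The molecule is thus the formate ester of lactamide, `CC(O[CH:9]=[O:2])C(N)=O`. The amide carbon has its own double bond to oxygen, and its nitrogen bears two hydrogens; these atoms have no labels, and none of their bonds changes as drawn. The partner is dihydrogen, `[H][H]`, whose two atoms, Ha and Hb, are bonded to each other and to nothing else. The step as drawn is `CC(O[CH:9]=[O:2])C(N)=O.[H][H]>>CC(O[CH2:9][OH:2])C(N)=O`. Its class: steps of two public data sets, computed anew, in which bonds between the same elements form, break and change their order in the same pattern.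

Dihydrogen adds across the formyl carbon-oxygen double bond of the ester, while the amide carbonyl group stays as drawn. The Ha-Hb bond breaks. Hb goes to the carbon, where the C9-Hb bond forms. Ha goes to the oxygen, where the O2-Ha bond forms. C9-O2 drops to a single bond. At the saddle point, the reacting atoms C9, O2, Ha and Hb form a ring of four atoms. In the product, `CC(O[CH2:9][OH:2])C(N)=O`, C9 is a methylene carbon between two oxygens, and O2 is the oxygen of a new hydroxyl group.

Both barriers are electronic energies in the gas phase, counted from the separated molecules, on geometries from B3LYP-D3(BJ)/def2-SVP. The barrier of this step: 68.9 kcal/mol at B3LYP/def2-SVP; 67.2 kcal/mol at B3LYP-D3(BJ)/def2-SVP; the move, -1.7 kcal/mol. In its class, 44 steps computed alike, the same change comes to -2.2 kcal/mol in the median and to between -2.7 kcal/mol and -1.7 kcal/mol in eight of ten: this step lies at the upper edge of that span. In eight of ten or more of these steps the class's median, added to the barrier at B3LYP/def2-SVP, gave the barrier at B3LYP-D3(BJ)/def2-SVP to within 0.5 kcal/mol: on a next step of the class computed alike allow for that much. This step's own sum, 66.7 kcal/mol, misses its barrier at B3LYP-D3(BJ)/def2-SVP by 0.5 kcal/mol: within the allowance; without the median added the miss is 1.7 kcal/mol; this step is itself among the 44 steps counted.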